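The forecaster saw the structures, the bonds that change, the level, the medium and the question, and it saw none of the calculation's numbers. The reaction as drawn is `C[C:5](C)=[CH2:9].C=[C:2]=[C:6](C)[CH2:7]O>>C=[C:2](/[C:6](C)=[CH:7]\O)[C:5](C)(C)[CH3:9]`. Partner A is `C=[C:2]=[C:6](C)[CH2:7]O`, which bears H7, C2, C6 and C7, and partner B is `[CH2:9]=[C:5](C)C`, which bears C5 and C9. In partner A, C7 carries H7 and the hydroxyl group and is joined to C6, and C2 is the central allene carbon. In partner B, C5 carries two methyl groups and C9 is the methylene end. C9-H7 forms, C5-C2 forms and C7-H7 breaks. C6-C7 rises to a double bond, C2-C6 drops to a single bond and C5-C9 drops to a single bond. H7, C7, C6, C2, C5 and C9 make up the ring of six atoms at the transition state.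

The forecaster reasoned that this is a thermal ene reaction with partner A as the ene and partner B as the enophile. It reasoned that an enophile with no electron-withdrawing group should make for a demanding step. It argued that a quaternary centre at C5 should make the transition state demanding. It judged that the conjugated diene product and the hydroxyl group on C7 should ease the step. The forecaster expected a barrier somewhat above that of a plain hydrocarbon ene step. The forecaster pictured the hydrogen moving roughly midway in an ene transition state. It expected C7-H7 to stay a little shorter than C9-H7. It concluded that a hydrogen near midway and a partly formed carbon bond would make the transition state central.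

The calculation locates a saddle point with a single imaginary frequency of 1215i cm-1, and the path has a single stage. The forming bond to H7 has C9-H7 measuring 1.44 Å at the transition state, and it ends with C9-H7 measuring 1.10 Å at the product end of the path. The blind forecast of 1.45 Å for C9-H7 at the transition state is 0.01 Å longer than the calculated value and counts as a hit. The bond that breaks starts with C7-H7 measuring 1.11 Å at the reactant end of the path and reaches C7-H7 measuring 1.32 Å at the transition state. The forecast of 1.35 Å for C7-H7 is 0.03 Å longer than the calculated value and counts as a hit. The carbon-carbon bond that forms has C5-C2 measuring 2.28 Å, against C5-C2 measuring 1.54 Å at the product end of the path.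

How far has each bond come? By bond order is meant the Wiberg bond order in the IAO basis, by charge the IAO charge, at B3LYP-D3(BJ)/def2-SVP. The optimised structure has a C9-H7 bond order of 0.41 at the transition state, a C5-C2 bond order of 0.35 and a C7-H7 bond order of 0.50. The three bonds of the carbon frame carry a C6-C7 bond order of 1.24, a C2-C6 bond order of 1.49 and a C5-C9 bond order of 1.42. On the scale of each bond's own change, C9-H7 stands at 42% of its change in bond order, C5-C2 stands at 36% of its change in bond order and C7-H7 stands at 46% of its change in bond order. The three forming and breaking bonds have made 41% of their change in bond order on average, with a synchronicity of 0.93 at the transition state. The blind forecast that the transition state would be central holds: this is a central transition state.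

In the motion through the saddle point, of the stretching of the three forming and breaking bonds in the imaginary mode, C9-H7 makes up 55%, of the stretching of the three forming and breaking bonds in the imaginary mode, C7-H7 makes up 44% and of the stretching of the three forming and breaking bonds in the imaginary mode, C5-C2 makes up 2%. Across the two partners, the frontier orbitals leave a gap of 7.0 eV from the HOMO of partner A to the LUMO of partner B at B3LYP-D3(BJ)/def2-SVP and a gap of 7.2 eV from the HOMO of partner B to the LUMO of partner A at B3LYP-D3(BJ)/def2-SVP.

The energy of the step comes next, and barriers are counted from the separated molecules; unless something else is named they are given in electronic energy, in the gas phase, at ωB97M-V/def2-TZVP//B3LYP-D3(BJ)/def2-SVP. The electronic distortion energy of partner B at B3LYP-D3(BJ)/def2-SVP in the gas phase, 17.0 kcal/mol, is smaller than that of partner A, 37.4 kcal/mol. Against this cost stands an electronic interaction energy of -23.0 kcal/mol between the two distorted partners at the transition state at B3LYP-D3(BJ)/def2-SVP in the gas phase. The calculation yields a barrier of 31.3 kcal/mol in electronic energy above the separated molecules at B3LYP-D3(BJ)/def2-SVP in the gas phase. The reference value for the climb is a barrier of 39.8 kcal/mol in electronic energy above the separated molecules at ωB97M-V/def2-TZVP//B3LYP-D3(BJ)/def2-SVP in the gas phase. The blind forecast of 34.0 kcal/mol for the barrier in electronic energy above the separated molecules at ωB97M-V/def2-TZVP//B3LYP-D3(BJ)/def2-SVP in the gas phase lies 5.8 kcal/mol under the calculated value.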